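`C[N-:4][N+:2]#[C:7]C(F)(F)F.c1cc(C[C:6]#[CH:9])co1`

Two new bonds have to appear on the board, C7-C6 and N4-C9. As drawn, neither partner loses a bond outright: every pair of atoms joined on the left stays joined on the right. Here is the reaction: `C[N-:4][N+:2]#[C:7]C(F)(F)F.c1cc(C[C:6]#[CH:9])co1>>C[n:4]1[n:2][c:7](C(F)(F)F)[c:6](Cc2ccoc2)[cH:9]1`.

As drawn, from left to right, this step is a 1,3-dipolar cycloaddition of a nitrile imine to an alkyne.

Let us read the left side atom by atom. In `C[N-:4][N+:2]#[C:7]C(F)(F)F` the chain starts from a methyl group on N4, which bears the negative formal charge. It runs to N2, which bears the positive one, and then on through a triple bond to C7. C7 carries the trifluoromethyl group. N4 and C7 are therefore the two ends of a chain of three atoms. In `c1cc(C[C:6]#[CH:9])co1` the triple bond joins C6 and C9. C9 is the terminal carbon and carries the hydrogen. C6 carries a methylene group, and that methylene links the alkyne to a furan ring.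

Now the right side. The product `C[n:4]1[cH:9][c:6](Cc2ccoc2)[c:7](C(F)(F)F)[n:2]1` holds a new ring of five atoms. Going round it we meet N4 with its methyl group, N2, C7 with its trifluoromethyl group, C6 with its methylene group and C9 with its hydrogen. The drawing pairs the ends plainly: C7 meets C6, and N4 meets C9. The drawing tells us nothing about energy, so that stays open.

We need a common language before any number goes up. For the energies, the setting, unless another is named: electronic energy, B3LYP-D3(BJ)/def2-SVP, the gas phase, with a barrier measured from the complex of the two partners. For the bonds, by bond order is meant the Wiberg bond order in the IAO basis.

We now walk the path from the reactant end. Where does the transition state lie? The transition state lies at 21% of the stretch of the path in which the bonds change. The pair of labels to look at on this stretch is C7-C6 and N4-C9. 21% into the stretch of the path in which the bonds change, the electronic energy at B3LYP-D3(BJ)/def2-SVP in the gas phase stands at 12.1 kcal/mol above the complex of the two partners; C7-C6 is 2.36 Å long (bond order 0.22), N4-C9 is 2.39 Å long (0.20).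

How high is the barrier? The calculation gives a 12.1 kcal/mol barrier above the complex of the two partners, in electronic energy at B3LYP-D3(BJ)/def2-SVP in the gas phase. Right beside it stands a 14.2 kcal/mol barrier above the complex of the two partners, in electronic energy at ωB97M-V/def2-TZVP//B3LYP-D3(BJ)/def2-SVP in the gas phase.

How far have the bond changes come at the transition state? Judged by how far the bond changes have come at the transition state, 16% on average (under 40% early, over 60% late), the transition state is early; the per cent of the stretch says where it lies on the way, which is another measure. The path has a single stage.

We go on along the path, and again the labels to watch are C7-C6 and N4-C9. 75% into the stretch of the path in which the bonds change, the electronic energy at B3LYP-D3(BJ)/def2-SVP in the gas phase stands at 50.9 kcal/mol below the complex of the two partners; C7-C6 is 1.67 Å long (bond order 1.01), N4-C9 is 1.72 Å long (0.94).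

The path goes on beyond the point at 75% of that stretch: the energy there is still 57.1 kcal/mol above the minimum at the product end of the path. For the whole step we have a reaction energy that comes to -108.0 kcal/mol between the minima at the two ends of the path, in electronic energy at B3LYP-D3(BJ)/def2-SVP in the gas phase.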